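How far along its path does the saddle point of this loss of sulfur dioxide lie, and does this step go with the others of its class?

Let us begin at the reactant end of the path, before any bond has started to change, with the reaction as drawn: `O=[S@@:5]1[CH2:1][C:9](c2ncco2)=[CH:3][CH2:2][O:4]1>>O=[S:5]=[O:4].c1coc([C:9](=[CH2:1])[CH:3]=[CH2:2])n1`. As drawn, from left to right, this step is a retro-hetero-Diels-Alder loss of sulfur dioxide from a sultine to a diene.

Take the sultine on the left, `O=[S@@:5]1[CH2:1][C:9](c2ncco2)=[CH:3][CH2:2][O:4]1`, and walk round its six-membered ring. S5 carries one oxygen outside the ring by a double bond, and inside the ring it has two neighbours, the methylene carbon C1 and the ring oxygen O4. From C1 the ring goes on to C9, a carbon with no hydrogen, which is doubly bonded to C3, a carbon with one hydrogen. C3 is joined to C2, another methylene carbon, and C2 is bonded to O4, which brings us back to S5.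

Now look at what sits on these atoms. The one carbon substituent of the ring is an oxazole ring on C9, attached through the carbon that lies between the nitrogen and the oxygen of the oxazole. C1, C2 and C3 carry only hydrogens. S5 is drawn with a defined configuration, and the oxygen outside the ring stays doubly bonded to it all the way to the product.

Next, the changes at the reacting atoms. Two bonds break: C1-S5 and C2-O4. No two atoms become bonded that were apart in the sultine, so the other changes are changes of order. C1-C9 rises to a double bond. C3-C2 rises to a double bond. O4-S5 rises to a double bond. C9-C3 drops to a single bond.

Read off the right-hand side, the six-membered ring is gone. S5 leaves with its two oxygens as `O=S=O`. The four carbons C1, C9, C3 and C2 remain as a chain, the diene `[CH2:2]=[CH:3][C:9](=[CH2:1])c1ncco1`, with the oxazole ring still on C9. In the calculation the transition state is exo, its reacting atoms forming a ring of six atoms.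

Energies are electronic, at B3LYP-D3(BJ)/def2-SVP in the gas phase, counted from the minimum at the reactant end of the path; how far a bond has come means the share made of its change in Wiberg bond order between the path's two ends. 19.6 kcal/mol up to the saddle point, +8.4 kcal/mol from end to end of the path. At the saddle point C1-S5 measures 2.26 Å (bond order 0.43) and C2-O4 measures 2.02 Å (bond order 0.36). There the two breaking bonds have come 55% of their way on the mean; in its class, 134 steps computed alike, the median is 55% and eight of ten lie between 52% and 57%: this step lies inside that span. Up to a reaction energy of +6.8 kcal/mol, their median, these steps make up the less uphill half, with saddle points at a median of 54%; the other half at 56%: in this class the bonds have come less far at the saddle points of the less uphill steps; this step is of the more uphill half. From class to class: of the 159 classes computed alike, the third whose median reaction energies are the most downhill (-108.0 kcal/mol to -34.6 kcal/mol) has its classes' saddle points at a median of 26%, the middle third 39%, the third at the uphill end (-9.5 kcal/mol to +38.3 kcal/mol) 51%; this step's class, at +6.8 kcal/mol, is of the last third; for related steps textbooks know this direction, the more downhill the earlier the saddle point, as the Hammond postulate. A next step of this step's class has 3 points to allow for around the class's median: eight of ten or more of its steps keep within that; less far the less uphill that next step is.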